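Groups on the reacting atoms, as drawn: `CC(C)(C)[N+:4]([B-:1](F)(F)[CH2:3][CH:2]=[CH2:7])=[CH2:6]>>CC(C)(C)[N:4]([B:1](F)F)[CH2:6][CH2:7][CH:2]=[CH2:3]`. As drawn, from left to right, this step is a transfer of the allyl group from boron to the imine carbon within the adduct of an allylborane with an imine, over a ring of six, giving an aminoborane. B1 carries the formal negative charge and two fluorines, and it is bonded to N4 and to C3. C3 is a methylene carbon joined by a single bond to C2, and C2, which bears one hydrogen, is doubly bonded to the terminal methylene carbon C7. N4 carries the formal positive charge and a tert-butyl group, and it is doubly bonded to C6, a second terminal methylene carbon. The new carbon-carbon bond joins these two methylene ends: C7-C6 forms, and C3-B1 breaks. C2-C3 rises to a double bond, while C7-C2 and N4-C6 each drop to a single bond. At the saddle point the reacting atoms form a ring of six, a boat. In the product, C6 bears N4 and C7, and C3 is now the terminal methylene carbon of the double bond; B1 has the two fluorines and N4 as its neighbours, and neither B1 nor N4 carries a formal charge. Gas phase, electronic energies, barriers from the reactant at its lowest located minimum; the geometries come from B3LYP-D3(BJ)/def2-SVP. At B3LYP-D3(BJ)/def2-SVP this step's barrier is 13.9 kcal/mol, at ωB97M-V/def2-TZVP 18.6 kcal/mol: a move by +4.7 kcal/mol. Computed alike, 192 steps of its class show a median move of +3.8 kcal/mol; eight of ten moves range from +2.8 kcal/mol to +4.7 kcal/mol: this step lies at the upper edge of that span. The barrier at B3LYP-D3(BJ)/def2-SVP with the class's median added came within 1.0 kcal/mol of the barrier at ωB97M-V/def2-TZVP in eight of ten or more of these steps: allow for as much on a next step of the class. Left as they are, this step's two barriers are 4.7 kcal/mol apart; counting the median in, the sum is 17.7 kcal/mol, the distance 0.9 kcal/mol: within the allowance. This step is one of the 192 steps counted.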